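Drawing first: `C[C:8](/[CH:3]=[CH:9]/c1ccccc1)=[N+:7]=[N-:4]>>C[C:8]1=[CH:3][C@H:9](c2ccccc2)[N:4]=[N:7]1`. On C8 sit the methyl group and the two diazo nitrogens, N7 and then N4. C3 is next to C8 and carries one hydrogen. C9, the other alkene carbon, carries the phenyl group and one hydrogen. N4 is the terminal nitrogen, with the formal negative charge, and N7 has the formal positive charge. One bond forms as drawn: C9-N4. It closes a five-membered ring of C8, C3, C9, N4 and N7, and the formal charges are gone from the ring as drawn. In the drawing C3-C8 rises to a double bond, C9-C3 drops to a single bond and C8-N7 drops to a single bond.

As drawn, from left to right, this step is a 1,5-electrocyclisation of a vinyldiazo compound to a 3H-pyrazole.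

Geometries come from B3LYP-D3(BJ)/def2-SVP: saddle point and the minima on both sides were optimised there, and every other level below is a single point on those structures. Open questions: how high is the barrier to closing C9-N4, what separates the two ends of the path, and how far does each number differ from level to level?

What follows is electronic energy at B3LYP-D3(BJ)/def2-SVP in the gas phase, with each barrier counted from the minimum at the reactant end of the path, wherever nothing else is named. Closing the ring costs a 22.1 kcal/mol barrier above the minimum at the reactant end of the path, in electronic energy at B3LYP-D3(BJ)/def2-SVP in the gas phase. Open chain to ring comes out as a reaction energy that comes to -3.0 kcal/mol between the minima at the two ends of the path, in electronic energy at B3LYP-D3(BJ)/def2-SVP in the gas phase.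

Two single points change the basis set alone. What do they give for this saddle point? The first has a 20.1 kcal/mol barrier above the minimum at the reactant end of the path, in electronic energy at B3LYP-D3(BJ)/6-31G(d)//B3LYP-D3(BJ)/def2-SVP in the gas phase. For the two ends of the path it has a reaction energy that comes to -6.6 kcal/mol between the minima at the two ends of the path, in electronic energy at B3LYP-D3(BJ)/6-31G(d)//B3LYP-D3(BJ)/def2-SVP in the gas phase. From B3LYP-D3(BJ)/def2-SVP to B3LYP-D3(BJ)/6-31G(d)//B3LYP-D3(BJ)/def2-SVP the barrier, counted from the minimum at the reactant end of the path, falls by 2.0 kcal/mol; both barriers are in electronic energy in the gas phase.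

The second has a 21.6 kcal/mol barrier above the minimum at the reactant end of the path, in electronic energy at B3LYP-D3(BJ)/def2-TZVP//B3LYP-D3(BJ)/def2-SVP in the gas phase. Its entry for the ring product is a reaction energy that comes to -3.6 kcal/mol between the minima at the two ends of the path, in electronic energy at B3LYP-D3(BJ)/def2-TZVP//B3LYP-D3(BJ)/def2-SVP in the gas phase. From B3LYP-D3(BJ)/def2-SVP to B3LYP-D3(BJ)/def2-TZVP//B3LYP-D3(BJ)/def2-SVP the barrier, counted from the minimum at the reactant end of the path, moves by 0.5 kcal/mol: the two values count as about the same; both barriers are in electronic energy in the gas phase.

Now a different functional, again with two basis sets. What happens to the numbers on these structures? The first single point returns a 22.3 kcal/mol barrier above the minimum at the reactant end of the path, in electronic energy at PBE0-D3(BJ)/def2-SVP//B3LYP-D3(BJ)/def2-SVP in the gas phase. Open chain to ring is then a reaction energy that comes to -7.5 kcal/mol between the minima at the two ends of the path, in electronic energy at PBE0-D3(BJ)/def2-SVP//B3LYP-D3(BJ)/def2-SVP in the gas phase. From B3LYP-D3(BJ)/def2-SVP to PBE0-D3(BJ)/def2-SVP//B3LYP-D3(BJ)/def2-SVP the barrier, counted from the minimum at the reactant end of the path, moves by 0.2 kcal/mol: the two values count as about the same; both barriers are in electronic energy in the gas phase.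

Its partner with the other basis set has a 21.4 kcal/mol barrier above the minimum at the reactant end of the path, in electronic energy at PBE0-D3(BJ)/def2-TZVP//B3LYP-D3(BJ)/def2-SVP in the gas phase. For the ends of the path it has a reaction energy that comes to -9.0 kcal/mol between the minima at the two ends of the path, in electronic energy at PBE0-D3(BJ)/def2-TZVP//B3LYP-D3(BJ)/def2-SVP in the gas phase. From B3LYP-D3(BJ)/def2-SVP to PBE0-D3(BJ)/def2-TZVP//B3LYP-D3(BJ)/def2-SVP the barrier, counted from the minimum at the reactant end of the path, moves by 0.7 kcal/mol: the two values count as about the same; both barriers are in electronic energy in the gas phase.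

One level remains, with a third functional and a basis set of its own. Here the saddle point stands at a 23.0 kcal/mol barrier above the minimum at the reactant end of the path, in electronic energy at ωB97X-D/6-311+G(d,p)//B3LYP-D3(BJ)/def2-SVP in the gas phase. The ring product comes with a reaction energy that comes to -11.7 kcal/mol between the minima at the two ends of the path, in electronic energy at ωB97X-D/6-311+G(d,p)//B3LYP-D3(BJ)/def2-SVP in the gas phase. From B3LYP-D3(BJ)/def2-SVP to ωB97X-D/6-311+G(d,p)//B3LYP-D3(BJ)/def2-SVP the barrier, counted from the minimum at the reactant end of the path, moves by 0.9 kcal/mol: the two values count as about the same; both barriers are in electronic energy in the gas phase.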